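I start with what both paths share. The starting pair is the same: `FC(F)[C:2]#[N+:6][S-:8]`, a chain of carbon, nitrogen and sulfur with a difluoromethyl group on C2, and `C[C:3](C)=[CH:9]C1CC1`, an alkene with two methyl groups on C3 and a cyclopropyl group on C9. As drawn, N6 carries a formal plus charge and S8 a formal minus charge. C2 and S8 are the two ends of the chain. C3 and C9 are the two alkene carbons. On both paths, C3-C9 drops to a single bond and C2-N6 drops to a double bond. Each product holds a five-membered ring. Two bonds form on each path. That much is settled.

Now the fork. It comes down to which end of the chain meets which alkene carbon. I write out one option: `FC(F)[C:2]#[N+:6][S-:8].C[C:3](C)=[CH:9]C1CC1>>C[C:3]1(C)[C:2](C(F)F)=[N:6][S:8][C@@H:9]1C1CC1`. Here C2-C3 forms and S8-C9 forms. Sulfur ends up on the carbon with the cyclopropyl group, and I get `CC1(C)C(C(F)F)=NS[C@@H]1C1CC1`. I write out the other option: `FC(F)[C:2]#[N+:6][S-:8].C[C:3](C)=[CH:9]C1CC1>>C[C:3]1(C)[S:8][N:6]=[C:2](C(F)F)[C@H:9]1C1CC1`. Here C2-C9 forms and S8-C3 forms. Sulfur ends up on the carbon with the two methyl groups, and I get `CC1(C)SN=C(C(F)F)[C@H]1C1CC1`.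

I have four questions. How high is each barrier? How far apart are the two? Where on its path does each transition state stand? What differs on C3 and C9 at those transition states?

I need energies now. The level is ωB97M-V/def2-TZVP//B3LYP-D3(BJ)/def2-SVP in the gas phase and the energies are given in electronic energy, unless something else is named; a barrier is counted from the separated molecules. I take the two saddle points and set their heights next to each other. Going from the methyl-bearing carbon at sulfur path to the methyl-bearing carbon at carbon path raises the barrier in electronic energy above the separated molecules at ωB97M-V/def2-TZVP//B3LYP-D3(BJ)/def2-SVP in the gas phase by 1.7 kcal/mol, from 7.1 kcal/mol to 8.8 kcal/mol. With both heights in hand, the methyl-bearing carbon at sulfur path is favoured over the methyl-bearing carbon at carbon path, of the paths computed.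

Next I turn to the structures at the saddle points. I fix my terms for that. By bond order is meant the Wiberg bond order in the IAO basis, by charge the IAO charge, at B3LYP-D3(BJ)/def2-SVP. Where do the saddle points stand? The transition state is early in both paths. I check the bonds and the chain atoms next. The two paths are about the same in the mean share of their change in bond order that the two forming bonds have made, the charge on C2, the charge on S8 and the synchronicity, all at the transition state.

That leaves the alkene carbons. I take them one path at a time. On the path with C2-C3 forming, C3 is bound for C2 and C9 is bound for S8. The calculation has 0.01 e on C3 at the transition state of the methyl-bearing carbon at carbon path, with -0.10 e on C9. On the other path the pairs swap: C3 is bound for S8 and C9 is bound for C2. Here the computed structure holds 0.07 e on C3 at the transition state of the methyl-bearing carbon at sulfur path, with -0.16 e on C9.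

I move on to the two rings as products. How do their energies compare? The reaction energy in electronic energy between the separate, relaxed molecules of the two sides at ωB97M-V/def2-TZVP//B3LYP-D3(BJ)/def2-SVP in the gas phase on the methyl-bearing carbon at sulfur path, -60.9 kcal/mol, and that on the methyl-bearing carbon at carbon path, -60.6 kcal/mol, are about the same.

One more look at the barriers, this time from the geometry calculation itself. The barrier in electronic energy above the separated molecules at B3LYP-D3(BJ)/def2-SVP in the gas phase on the methyl-bearing carbon at sulfur path, 0.8 kcal/mol, and that on the methyl-bearing carbon at carbon path, 1.7 kcal/mol, are about the same.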